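Student: How do I work out what happens when methane meets this three-membered ring, and how high the barrier is?

Here is the problem as it is set. The reaction is `C[C:1]1(C)/[C:8](=[N:2]/N)[NH:9]1.[CH4:6]>>[H]/[N:9]=[C:8](\[NH:2]N)[C:1](C)(C)[CH3:6]`. For the convention, energies are given in electronic energy at B3LYP-D3/TZVP in the gas phase, unless something else is named, and a barrier is counted from the separate reactants, each as the data set optimised it on its own. The RGD1 data set reports no path followed from this saddle point at a DFT level; it assigned the saddle point to this reaction with a trained classifier; the energies, at B3LYP-D3/TZVP, are the set's own, and the bond orders and charges are ours, at B3LYP-D3(BJ)/def2-SVP on the set's geometries. What is the barrier, and how do the two forming bonds, N2-H6 and C1-C6, compare at the transition state?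

Begin with the drawn structures. The reactant `C[C:1]1(C)[NH:9]/[C:8]1=[N:2]\N` holds a ring of three atoms: C1, which bears two methyl groups, C8 and N9. C8 has a double bond outside the ring to N2, and N2 bears an amino group. The partner is methane, with C6 and H6. In the product `[H]/[N:9]=[C:8](\[NH:2]N)[C:1](C)(C)[CH3:6]` the ring is open. C1-N9 breaks, C1-C6 forms, C6-H6 breaks and N2-H6 forms. N2-C8 drops to a single bond, and C8-N9 rises to a double bond. C1 now bears three methyl groups. The reacting atoms C1, C6, H6, N2, C8 and N9 make up a ring of six atoms at the transition state.

Now, how high is the climb? The forecaster reasoned that opening the small ring should help. It thought that the two methyl groups would let C1 bear positive charge, and that N2 would accept the hydrogen readily. The forecaster argued that methane stands against all this, since its bond to hydrogen was thought to be strong and apolar. It reasoned that methane would offer neither a lone pair nor a pi system. A demanding climb was therefore expected, despite a product that the forecaster judged to be much lower in energy.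

The calculation gives a 46.8 kcal/mol barrier in electronic energy at B3LYP-D3/TZVP in the gas phase (above the separate reactants, each as the data set optimised it on its own). On the barrier: the blind forecast of 50.0 kcal/mol for the barrier in electronic energy at B3LYP-D3/TZVP in the gas phase (above the separate reactants, each as the data set optimised it on its own) was 3.2 kcal/mol too high. For the balance between the two sides the calculation gives a reaction energy in electronic energy at B3LYP-D3/TZVP in the gas phase (between the molecules of the two sides, each as the data set optimised it on its own) that comes to -39.5 kcal/mol. For the way back it gives a reverse barrier in electronic energy at B3LYP-D3/TZVP in the gas phase (above the product as the data set optimised it on its own) that comes to 86.3 kcal/mol.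

Next, what does the saddle point look like? The forecaster expected the methane bond to hydrogen to be stretched substantially but not completely. It reasoned that the nitrogen would sit close to the hydrogen through the conjugated frame. The forecaster pictured the new carbon-carbon contact as still long.

The calculated geometry shows 2.33 Å for C1-C6 and 1.50 Å for N2-H6 and 1.23 Å for C6-H6 and 2.31 Å for C1-N9 at the transition state. On the new carbon-carbon contact: the forecast of 2.20 Å for C1-C6 was 0.13 Å too short, which counts as a hit. On the methane bond: the forecast of 1.35 Å for C6-H6 was 0.12 Å too long, which counts as a hit.

Lengths of different kinds of bond are hard to set side by side, and bond orders help here. A word on terms: by bond order is meant the Wiberg bond order in the IAO basis, by charge the IAO charge, at B3LYP-D3(BJ)/def2-SVP on the data set's geometries. On the ring bond: C1-N9 has made 89% of its change in bond order at the transition state. On the methane bond: C6-H6 has made 38% of its change in bond order. On the two forming bonds: C1-C6 has made 31% of its change in bond order, and N2-H6 has made 31% of its change in bond order. The ring bond can be set against each of them: at the transition state, C1-C6 is less advanced than C1-N9, and at the transition state, C1-N9 is further along than N2-H6. The frame between N2 and N9 shows N2-C8 with a bond order of 1.34 at the transition state and C8-N9 with a bond order of 1.60. The charges show a charge of 0.22 e on C1 and a charge of -0.58 e on N9. As one figure for how evenly the bonds change, the calculation gives a synchronicity of 0.71 at the transition state.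

Answer: a barrier of 46.8 kcal/mol in electronic energy at B3LYP-D3/TZVP in the gas phase (above the separate reactants, each as the data set optimised it on its own); N2-H6 and C1-C6 equally far along at the transition state.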